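The forecaster saw only the drawn structures, the list of bonds that change, and the method and medium to be used; it saw no energy, no geometry and no bond order. The reaction is `[H]/N=[C:1](\C)[CH:3](C)[C:6]#[CH:7].[H][H]>>[H]/N=[CH:1]\C.C[CH:3]=[C:6]=[CH2:7]`, and partner A is `[H][H]`, which bears Ha and Hb, and partner B is `[H]/N=[C:1](\C)[CH:3](C)[C:6]#[CH:7]`, which bears C1, C3, C6 and C7. Read off the drawing, two bonds form and two break. C1-Hb forms at the imine carbon, and C7-Ha forms at the terminal alkyne carbon. Hb-Ha breaks, and C1-C3 breaks, so the carbon chain falls into two fragments, `[H]/N=[CH:1]\C` and `[CH2:7]=[C:6]=[CH:3]C`. The atoms Hb, Ha, C7, C6, C3 and C1 are the reacting atoms, and they can close a ring of six.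

The forecaster reasoned that the strong, nonpolar bond of the hydrogen molecule would have to stretch substantially before the new bonds from carbon to hydrogen could give much back. It reasoned that the exchange of bonds should leave the energy balance close to even or mildly favourable, so that nothing would push the reaction hard toward the products. The forecaster concluded that the barrier should be essentially the intrinsic cost of splitting the hydrogen molecule in a cyclic array. The methyl groups and the imine nitrogen were expected to ease this cost only slightly. For the geometry, the forecaster pictured a stretched hydrogen molecule and two partly made bonds from carbon to hydrogen, and it expected the one to C1 to be somewhat shorter than the one to C7. The forecaster inferred that such a balance of partly made and partly broken bonds should place the saddle point near the middle of the path.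

The geometry comes first. The optimised saddle point, in which the reacting atoms form a ring of six atoms, shows a single imaginary frequency of 1548i cm-1. At the imine carbon the new bond appears as C1-Hb at 1.39 Å at the transition state, against C1-Hb at 1.10 Å at the product end of the path. On this distance, the blind forecast of 1.45 Å for C1-Hb at the transition state is 0.06 Å longer than the calculated value and counts as a hit. At the alkyne terminus the optimised structure has C7-Ha at 1.39 Å. The forecast of 1.55 Å for C7-Ha is 0.16 Å longer than the calculated value. The two breaking bonds complete the ring: the saddle point has Hb-Ha at 1.01 Å and C1-C3 at 1.73 Å.

The next question is how far each bond has changed. Throughout, bond orders are Wiberg bond orders in the IAO basis and charges are IAO charges, at B3LYP-D3(BJ)/def2-SVP. For the two forming bonds, C1-Hb stands at 52% of its change in bond order at the transition state, and C7-Ha stands at 46% of its change in bond order. For the two breaking bonds, Hb-Ha stands at 61% of its change in bond order, while C1-C3 stands at 25% of its change in bond order. As for the sequence, along the path C1-C3 lags behind Hb-Ha, and the path runs in one stage. Over the whole set, on average the four forming and breaking bonds stand at 46% of their change in bond order at the transition state. Concerning the place of the saddle point on the path: the blind forecast that the transition state would be central holds: the saddle point is central.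

The energies remain. As a convention, what follows is electronic energy at ωB97M-V/def2-TZVP on geometries from B3LYP-D3(BJ)/def2-SVP in the gas phase wherever nothing else is named, with each barrier counted from the separated molecules. The balance between the two sides is a -11.3 kcal/mol reaction energy in electronic energy between the separate, relaxed molecules of the two sides at ωB97M-V/def2-TZVP//B3LYP-D3(BJ)/def2-SVP in the gas phase. For the height of the saddle point the geometry level itself yields a barrier in electronic energy above the separated molecules at B3LYP-D3(BJ)/def2-SVP in the gas phase that comes to 55.1 kcal/mol. The reference functional then supplies a barrier in electronic energy above the separated molecules at ωB97M-V/def2-TZVP//B3LYP-D3(BJ)/def2-SVP in the gas phase that comes to 65.2 kcal/mol. Against this number, the blind forecast of 65.0 kcal/mol for the barrier in electronic energy above the separated molecules at ωB97M-V/def2-TZVP//B3LYP-D3(BJ)/def2-SVP in the gas phase lies 0.2 kcal/mol under the calculated value and counts as a hit.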